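Note to self, bonds to make, from the reaction as drawn, `C/[N:1]=[N+:6](\C)[N-:5]C(=O)C(F)(F)F.C=CC[CH:9]=[CH2:4]>>C=CC[C@H:9]1[N:5](C(=O)C(F)(F)F)[N:6](C)[N:1](C)[CH2:4]1`: N1-C4 and N5-C9. Two bonds form. N1-N6 drops to a single bond, and C4-C9 drops to a single bond. N6-N5 is drawn single on both sides. The step drawn here, read from left to right, is a 1,3-dipolar cycloaddition of an azimine to an alkene.

Reading the left side of the drawing: N1 and N5 are the two ends of the azimine chain, and N6 is its middle atom. N1 carries a methyl group and is double-bonded to N6. N6 carries the other methyl group and the formal plus charge. N5 carries the formal minus charge and the trifluoroacetyl group. In the other molecule, C9 and C4 are the double-bonded pair: C4 is a methylene end, and C9 carries the allyl group. The double bond inside that allyl group has no labels and is drawn unchanged on the right side.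

Reading the right side: C9, N5, N6, N1 and C4 make a ring of five atoms. C4 has gained its bond to N1, and C9 has gained its bond to N5. The trifluoroacetyl group is still on N5, the methyl groups are still on N1 and N6, and the formal charges are gone. The transition state is the exo one, with the allyl group as the reference group on the alkene.

Now the numbers. For everything from here on, energies are given in electronic energy at B3LYP-D3(BJ)/def2-SVP in the gas phase, unless something else is named, and a barrier is counted from the complex of the two partners. Likewise, bond orders are Wiberg bond orders in the IAO basis. The path runs in one stage.

Where do N1-C4 and N5-C9 stand at a point on the climb, and how high is the energy there? 26% into the stretch of the path in which the bonds change, the electronic energy at B3LYP-D3(BJ)/def2-SVP in the gas phase stands at 9.1 kcal/mol above the complex of the two partners; N1-C4 is 2.33 Å long (bond order 0.17), N5-C9 is 2.56 Å long (0.11).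

Where does the transition state lie? The transition state lies at 49% of the stretch of the path in which the bonds change, and judged by how far the bond changes have come, the transition state is early.

How high is it? In the calculation the step has a barrier in electronic energy above the complex of the two partners at B3LYP-D3(BJ)/def2-SVP in the gas phase that comes to 13.2 kcal/mol. Next to that stands a barrier in electronic energy above the complex of the two partners at ωB97M-V/def2-TZVP//B3LYP-D3(BJ)/def2-SVP in the gas phase that comes to 18.5 kcal/mol.

Where have N1-C4 and N5-C9 got to beyond the transition state? 99% into the stretch of the path in which the bonds change, the electronic energy at B3LYP-D3(BJ)/def2-SVP in the gas phase stands at 18.4 kcal/mol below the complex of the two partners; N1-C4 is 1.48 Å long (bond order 0.98), N5-C9 is 1.65 Å long (0.85).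

The point at 99% of that stretch is not the path's end: its energy stands 15.9 kcal/mol above the minimum at the product end of the path. The calculation gives a -34.3 kcal/mol reaction energy in electronic energy between the minima at the two ends of the path at B3LYP-D3(BJ)/def2-SVP in the gas phase.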